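Look at what you have on the board: `c1(Cl)cc(N/C(S)=N/c2c[c:4]c(N(C[CH:1]=[CH2:8])C(=O)c3ccco3)c(c2)C)c(cc1OC)OC>>c1c(cc(c2[c:4]1[CH2:8][CH:1]CN2C(=O)c1ccco1)C)/N=C(/Nc1cc(Cl)c(OC)cc1OC)S`. On the left, C4 is a ring carbon with an unpaired electron and no hydrogen, and it sits next to the ring carbon that bears the amide nitrogen. That nitrogen carries the furoyl group and the allyl group, whose double bond joins C1 to the terminal carbon C8. The other neighbour of the nitrogen-bearing ring carbon holds a methyl group. What has to change? One bond forms, C8-C4, and C8-C1 drops to a single bond, which leaves the unpaired electron on C1 in the product. The drawing shows a closure of a six-membered ring by an aryl radical onto an allyl group.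

What would you expect from the structures alone? The forecaster reasoned that an aryl radical would be very reactive and that the step would be strongly exothermic. It expected an early transition state, with a long forming bond and little change in the alkene. The forecaster argued that bringing C8 close to the axis of the singly occupied orbital should cost energy. The forecaster judged that the amide nitrogen would add a further penalty, since its aryl ring should twist out of the amide plane.

How long are the two bonds at the saddle point? The computed structure has a C8-C4 distance of 2.33 Å at the transition state, with a C8-C1 distance of 1.35 Å in the transition state. The forecast of 2.30 Å for C8-C4 is 0.03 Å shorter than the calculated value. For comparison, the alkene shows C8-C1 at 1.32 Å at the reactant end of the path. On the other side you find C8-C4 measuring 1.51 Å at the product end of the path, with C8-C1 measuring 1.49 Å in the path's last minimum.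

What is the barrier? Barriers start from the starting minimum, as gas-phase electronic energy. The source of energies and structures is a neural network potential, OrbMol v2. The step needs a barrier of 4.7 kcal/mol. The blind guess of 8.0 kcal/mol for the barrier lies 3.3 kcal/mol over the calculated value. And the overall energy change? The step has a reaction energy of -38.7 kcal/mol between the path's two minima. A single starting conformer stands behind the barrier. The potential imitates ωB97M-V/def2-TZVPD.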